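Look at the two molecules on the board. The first is the diene `C/[CH:6]=[CH:4]/[CH:2]=[CH:1]/Cl`: a chain of four carbons, with double bonds between C6 and C4 and between C2 and C1. A methyl group sits on C6 and a chlorine on C1, one substituent at each end of the chain. The second is the aldehyde `c1coc(C[CH:8]=[O:7])n1`. Its reacting double bond joins C8 to O7, and C8 also carries a methylene group that leads to an oxazole ring.

What can these two do? You have two diene ends and two carbonyl ends, and each end of the carbonyl can go to either end of the diene. Here is one case as drawn: `C/[CH:6]=[CH:4]/[CH:2]=[CH:1]/Cl.c1coc(C[CH:8]=[O:7])n1>>C[C@@H:6]1[CH:4]=[CH:2][C@H:1](Cl)[O:7][C@H:8]1Cc1ncco1`. Two bonds form, C6-C8 and C1-O7, and a ring of six atoms closes. C4-C2 rises to a double bond, while C6-C4, C2-C1 and C8-O7 each drop to a single bond. Paths 2 and 1 make this pair of bonds, and O7 lands on the carbon that bears the chlorine. Paths 3 and 4 make the other pair, C1-C8 and C6-O7, and O7 lands on the carbon that bears the methyl group. Each pair of bonds comes in two forms: path 2 and path 4 are exo, path 3 and path 1 are endo. On all four paths the reacting atoms form a ring of six atoms at the transition state.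

What would you expect from the drawing alone? The forecaster reasoned that positive character would gather at the diene end remote from C8. On paths 1 and 2 that end would be C1, and the chlorine lone pairs could delocalise the charge there. The forecaster expected that the carbonyl oxygen would also be drawn to the halogen-bearing carbon. On paths 3 and 4 the methyl-bearing C6 would have to carry the charge, and the forecaster thought that a weaker stabilisation, which is probably mistaken, as a methyl group usually stabilises positive charge better than chlorine does. The forecaster expected that paths 1 and 2 would lie below paths 3 and 4. Within each pair the forecaster expected that path 1 would lie below path 2 and path 3 below path 4.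

What follows is electronic energy at ωB97M-V/def2-TZVP on geometries from B3LYP-D3(BJ)/def2-SVP in the gas phase, with each barrier counted from the separated molecules, wherever nothing else is named. As to the four barriers, the blind forecast that the barriers would rise in the order path 1, path 2, path 3 and path 4 does not hold: in rising order of the barrier in electronic energy above the separated molecules at ωB97M-V/def2-TZVP//B3LYP-D3(BJ)/def2-SVP in the gas phase: path 4, 19.2 kcal/mol, and path 3, 19.4 kcal/mol, about the same; path 1, 22.0 kcal/mol; path 2, 23.3 kcal/mol.

What do the four saddle points look like? By bond order is meant the Wiberg bond order in the IAO basis, by charge the IAO charge, at B3LYP-D3(BJ)/def2-SVP. In the calculation, the transition state is central in all four paths. Path 2 has lengths of 2.03 Å for C6-C8 and 2.02 Å for C1-O7 at the transition state of path 2. The diene ends carry -0.14 e on C6 and -0.01 e on C1. At the transition state of path 2, C6-C8 is further along than C1-O7. Path 3 has lengths of 2.00 Å for C1-C8 and 2.06 Å for C6-O7 at the transition state of path 3. Its diene ends carry -0.16 e on C1 and 0.04 e on C6. Path 1 has lengths of 1.97 Å for C6-C8 and 2.07 Å for C1-O7 at the transition state of path 1. Here the diene ends carry -0.13 e on C6 and -0.02 e on C1. At the transition state of path 1, C6-C8 is further along than C1-O7. Path 4 has lengths of 2.05 Å for C1-C8 and 2.03 Å for C6-O7 at the transition state of path 4. You find -0.17 e on C1 and 0.04 e on C6 on its diene ends.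

How do the paths stand against each other in energy? Begin with the two that make C1-C8: the barrier in electronic energy above the separated molecules at ωB97M-V/def2-TZVP//B3LYP-D3(BJ)/def2-SVP in the gas phase of path 3 and that of path 4 lie 0.2 kcal/mol apart, which counts as about the same, and path 4 and path 3 lie too close to name a winner. Now bring in path 1: the barrier in electronic energy above the separated molecules at ωB97M-V/def2-TZVP//B3LYP-D3(BJ)/def2-SVP in the gas phase of path 1 lies 2.8 kcal/mol above that of path 4. Path 2 comes next: the barrier in electronic energy above the separated molecules at ωB97M-V/def2-TZVP//B3LYP-D3(BJ)/def2-SVP in the gas phase of path 4 lies 4.1 kcal/mol below that of path 2.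

For the four products, in rising order of the reaction energy in electronic energy between the separate, relaxed molecules of the two sides at ωB97M-V/def2-TZVP//B3LYP-D3(BJ)/def2-SVP in the gas phase: path 2, -32.7 kcal/mol, and path 3, -31.9 kcal/mol, about the same; path 4, -30.4 kcal/mol; path 1, -29.3 kcal/mol.

Does the reaction energy go along with the barrier here?

Among the four paths, in two of the four pairs that differ in both, the lower barrier in electronic energy above the separated molecules at ωB97M-V/def2-TZVP//B3LYP-D3(BJ)/def2-SVP in the gas phase goes with the lower reaction energy between the separate, relaxed molecules of the two sides, in the other two with the higher: the two do not go one way together; in one further pair the barrier differs though the reaction energy does not.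

One last comparison remains. The calculation also has a barrier on path 2 of 17.1 kcal/mol in electronic energy above the separated molecules at B3LYP-D3(BJ)/def2-SVP in the gas phase. Next to it stands a barrier on path 3 of 13.4 kcal/mol in electronic energy above the separated molecules at B3LYP-D3(BJ)/def2-SVP in the gas phase. You also get a barrier on path 1 of 16.6 kcal/mol in electronic energy above the separated molecules at B3LYP-D3(BJ)/def2-SVP in the gas phase. Beside these you can put a barrier on path 4 of 12.5 kcal/mol in electronic energy above the separated molecules at B3LYP-D3(BJ)/def2-SVP in the gas phase.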